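`Cl[C:2](=[CH2:4])[CH:6]=[O:8].CCO[CH:9]=[CH2:5]`

Chlorine on C2 and an ethoxy group on C9 are the substituents that stand directly on reacting atoms in `Cl[C:2](=[CH2:4])[CH:6]=[O:8].CCO[CH:9]=[CH2:5]>>CCO[C@@H:9]1[O:8][CH:6]=[C:2](Cl)[CH2:4][CH2:5]1`. As drawn, from left to right, this step is a hetero-Diels-Alder reaction of a heterodiene with an alkene. The heterodiene `Cl[C:2](=[CH2:4])[CH:6]=[O:8]` is a chain of four atoms: the methylene carbon C4 is double-bonded to C2, C2 is singly bonded to the aldehyde carbon C6, and C6 is double-bonded to the oxygen O8. C2 bears the chlorine and no hydrogen, and C6 bears one hydrogen. The alkene `CCO[CH:9]=[CH2:5]` has a methylene end at C5, and its other carbon, C9, bears one hydrogen and the oxygen of the ethoxy group. Neither the chlorine nor the ethoxy group changes a bond in this step. The two ends of the chain meet the two carbons of the alkene: C4 pairs with C5, and O8 pairs with C9. Two bonds form, C4-C5 and O8-C9. On the heterodiene, C4-C2 drops to a single bond, C6-O8 drops to a single bond and C2-C6 rises to a double bond; on the alkene, C5-C9 drops to a single bond. At the saddle point the reacting atoms form a ring of six atoms, and the transition state is exo. The product `CCO[C@H:9]1[CH2:5][CH2:4][C:2](Cl)=[CH:6][O:8]1` holds a new six-membered ring with one oxygen atom in it: C9 now bears the ethoxy group, one hydrogen, O8 and C5, and is a stereocentre as drawn; C2 bears the chlorine on its new double bond to C6; C4 and C5 are methylene groups. On geometries from B3LYP-D3(BJ)/def2-SVP throughout: electronic energies in the gas phase, with barriers from the separated molecules. +0.8 kcal/mol: by so much this step's barrier moves from M06-2X/def2-TZVP, 15.7 kcal/mol, to ωB97M-V/def2-TZVP, 16.5 kcal/mol. The 153 steps of its class computed alike show +0.4 kcal/mol in the median for that change, eight of ten between 0.0 kcal/mol and +0.8 kcal/mol: this step lies at the upper edge of that span. Between M06-2X/def2-TZVP and ωB97M-V/def2-TZVP the class's median move is small, +0.4 kcal/mol: on a next step of this class computed alike it is the allowance that counts: 0.4 kcal/mol around the barrier at M06-2X/def2-TZVP with the median added, as in eight of ten or more of these steps. On this step itself 15.7 kcal/mol with the median added gives 16.1 kcal/mol, 0.4 kcal/mol from the 16.5 kcal/mol at ωB97M-V/def2-TZVP: within that allowance; with nothing added the two barriers lie 0.8 kcal/mol apart; this step is itself among the 153 steps counted.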